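The first thought on seeing `c1ccc([C@H:7]2[C:6](c3ncco3)=[CH:8][CH2:4][N:5]=[N:2]2)cc1>>c1ccc(/[CH:7]=[C:6](\c2ncco2)[CH:8]=[CH2:4])cc1.[N:2]#[N:5]` goes to the six-membered ring on the left, with its two adjacent nitrogen atoms joined by a double bond. As drawn, from left to right, this step is a retro-Diels-Alder loss of dinitrogen from a 3,6-dihydropyridazine to a diene. The ring atoms run C7, C6, C8, C4, N5, N2 and back to C7. C7 carries the phenyl group, C6 carries the oxazolyl group, C6 and C8 share the carbon-carbon double bond of the ring, and C4 is a methylene end. Two bonds break, C7-N2 and C4-N5. As drawn, C7-C6 rises to a double bond, C8-C4 rises to a double bond, C6-C8 drops to a single bond and N5-N2 rises to a triple bond. The phenyl group and the oxazolyl group stay on C7 and C6 in the drawn diene, and the second product is dinitrogen.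

The forecaster reasoned that the release of dinitrogen should make this step strongly downhill. It reasoned that such a fragmentation should have an early transition state, one that would resemble the reactant more than the products. The forecaster expected both breaking bonds to be only moderately stretched there. The forecaster thought that the two bonds would be unequal. As C7-N2 lengthened, the developing pi character at C7 would be shared with the phenyl ring and through C6 with the oxazolyl ring. C4 would have no such help. The forecaster concluded that C7-N2 would stretch noticeably beyond C4-N5, and it gave each bond a length of its own. Both lengths were expected to stay short of full cleavage. The forecaster argued that the driving force and the conjugation with both ring substituents should hold the barrier down, but that loosening two carbon-nitrogen sigma bonds at once would still cost energy. It concluded with a single figure for that barrier.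

Where do the two breaking bonds start from? In the calculation the path opens with a C7-N2 distance of 1.53 Å at the reactant end of the path and a C4-N5 distance of 1.50 Å. And what stands at the top of the path? The saddle point carries a single imaginary frequency of 491i cm-1. Of the stretching of the two breaking bonds in the imaginary mode, C7-N2 makes up 48%, while of the stretching of the two breaking bonds in the imaginary mode, C4-N5 makes up 52%. The end of the ring at C7 shows a C7-N2 distance of 1.90 Å at the transition state; the forecast of 2.25 Å for C7-N2 came out 0.35 Å too long. At the methylene end the optimised structure has a C4-N5 distance of 1.73 Å; the forecast of 1.95 Å for C4-N5 came out 0.22 Å too long. C7-N2 at the transition state, 1.90 Å, is longer than C4-N5, 1.73 Å.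

How far have the bonds come at that point, and how do their neighbours stand? To follow this, by bond order is meant the Wiberg bond order in the IAO basis, by charge the IAO charge, at B3LYP-D3(BJ)/def2-SVP. The bond order of C4-N5 at the transition state, 0.66, is larger than that of C7-N2, 0.54. The carbon framework carries C7-C6 with a bond order of 1.21 at the transition state, C8-C4 with a bond order of 1.24 and C6-C8 with a bond order of 1.53. The nitrogen pair shows N5-N2 with a bond order of 2.33. C7-N2 has covered 41% of the way to its product bond order, and C4-N5 has covered 30% of the way to its product bond order. On average the two breaking bonds stand at 36% of their change in bond order. The blind forecast that the transition state would be early holds: the saddle point is early. Along the path the bonds change in one stage.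

The energies come next, and what follows is electronic energy with zero-point energy at PBE0-D3(BJ)/def2-SVP on geometries from B3LYP-D3(BJ)/def2-SVP in the gas phase wherever nothing else is named, with each barrier counted from the minimum at the reactant end of the path. The step as a whole comes to a -30.1 kcal/mol reaction energy in electronic energy with zero-point energy between the minima at the two ends of the path at PBE0-D3(BJ)/def2-SVP//B3LYP-D3(BJ)/def2-SVP in the gas phase. How far does a continuum medium move the climb? Going from the gas phase to the SMD (solvation model based on density) continuum model of acetonitrile at B3LYP-D3(BJ)/def2-SVP, in electronic energy, moves the barrier, counted from the reactant at its lowest located minimum, by 0.7 kcal/mol, which counts as about the same. Going from the gas phase to the SMD (solvation model based on density) continuum model of toluene at B3LYP-D3(BJ)/def2-SVP, in electronic energy, moves the barrier, counted from the reactant at its lowest located minimum, by 0.9 kcal/mol, which counts as about the same. How high is the climb itself? The barrier in electronic energy with zero-point energy above the minimum at the reactant end of the path in the gas phase, always with the saddle point and the minima on both sides as optimised at B3LYP-D3(BJ)/def2-SVP, comes to 5.5 kcal/mol at B3LYP-D3(BJ)/def2-SVP, 3.6 kcal/mol at B3LYP-D3(BJ)/def2-TZVP, 10.8 kcal/mol at ωB97X-D/def2-SVP, 8.9 kcal/mol at ωB97X-D/def2-TZVP and 9.1 kcal/mol at PBE0-D3(BJ)/def2-SVP. The blind forecast of 24.0 kcal/mol for the barrier in electronic energy with zero-point energy above the minimum at the reactant end of the path at PBE0-D3(BJ)/def2-SVP//B3LYP-D3(BJ)/def2-SVP in the gas phase came out 14.9 kcal/mol too high. On the same geometries the more reliable ωB97M-V/def2-TZVP puts this step's reaction energy about 13 kcal/mol lower than PBE0-D3(BJ)/def2-SVP does, which would make it about -43 kcal/mol with zero-point energy.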